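As drawn in `CC1(C)[C@@H](C#N)[C@@H:6]2[C:8](=O)[O:9][C@H:4]1[CH:5]=[CH:2]2>>O=[C:8]=[O:9].CC1(C)[C@@H](C#N)[CH:6]=[CH:2][CH:5]=[CH:4]1`, the bridgehead carbons C6 and C4 each carry one hydrogen, C6 stands next to the ring carbon bearing the cyano group, and C4 stands next to the ring carbon bearing two methyl groups. As drawn, from left to right, this step is a retro-Diels-Alder loss of carbon dioxide from the bicyclic adduct of a 2-pyrone and an alkene. In the reactant `CC1(C)[C@@H:4]2[CH:5]=[CH:2][C@@H:6]([C:8](=O)[O:9]2)[C@@H]1C#N`, C6 and C4 are joined by three bridges of two atoms each: the carbonyl carbon C8 with the ring oxygen O9, the alkene carbons C2 and C5, and the two substituted carbons. C8 is bonded to C6, and O9 is bonded to C4. C6-C8 breaks, and C4-O9 breaks in the same step. C8, O9 and the carbonyl oxygen make up the product `O=[C:8]=[O:9]`. O9-C8 rises to a double bond. The other product, `CC1(C)[CH:4]=[CH:5][CH:2]=[CH:6][C@@H]1C#N`, is a six-membered ring of carbon atoms. In this ring, C6-C2 rises to a double bond and C5-C4 rises to a double bond. C2-C5 drops to a single bond and links the two new double bonds. The structures are the gas-phase ones throughout, and a solvent model is laid on them in single-point calculations; barriers are told in electronic energy, at B3LYP-D3(BJ)/def2-SVP; the zero of every barrier is the reactant at its lowest located minimum. From the gas phase to a conductor-like polarizable continuum model of acetonitrile this step's barrier goes from 33.6 kcal/mol to 31.7 kcal/mol, a shift of -1.9 kcal/mol with the change of medium. In the class as counted, 400 steps, this change of medium moves the barrier by -1.8 kcal/mol in the median; -2.4 kcal/mol to -0.8 kcal/mol covers eight of ten steps; this step belongs to those counted and lies within that span. If a further step of this class is in question, its barrier in the gas phase less 1.8 kcal/mol stands for the one in the conductor-like model of acetonitrile, plus or minus 1.0 kcal/mol, the span's greatest distance from the median; the margin speaks of the shift alone and leaves open whether the continuum model is right; the margin of this class is larger than half of its median shift (1.0 kcal/mol against 1.8 kcal/mol): in eight of ten counted steps the barrier shifts the same way, by -2.4 kcal/mol at one end and -0.8 kcal/mol at the other. On the present step 33.6 kcal/mol less 1.8 kcal/mol comes out at 31.8 kcal/mol; computed in the conductor-like model of acetonitrile, the barrier is 31.7 kcal/mol; the gap, 0.1 kcal/mol, lies inside the margin; with nothing taken off the gap would be 1.9 kcal/mol.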